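In `O=[C:9]1C(O)(O)C[CH2:6]1.[CH2:7]=[CH2:8]>>O=[C:9]1C(O)(O)C[CH2:6][CH2:7][CH2:8]1`, the bonds to be made are C8-C9 and C6-C7, and the bond to be broken is C6-C9. Its class: steps of two public data sets, computed anew, in which bonds between the same elements form, break and change their order in the same pattern. The reactant `O=[C:9]1[CH2:6]CC1(O)O` is a cyclobutanone with a ring of four carbons. C9 is its carbonyl carbon, and C6 is a ring methylene joined directly to C9. On the other side of C9 stands an unlabelled ring carbon that bears two hydroxy groups, and the fourth ring atom is an unlabelled methylene that links this carbon to C6. The other reactant, `[CH2:7]=[CH2:8]`, is ethene: C7 and C8 are its two methylene ends, joined by a double bond. Neither C7 nor C8 bears any group beyond its two hydrogens, and C6 likewise bears two hydrogens. The reacting atoms are therefore four carbons, and the carbonyl oxygen on C9 and the two hydroxy groups on its ring neighbour stay where they are drawn. All the species are neutral as drawn, and no hydrogen changes its place between the two sides of the reaction. At the saddle point, C6, C7, C8 and C9 form a ring of four atoms. C6-C9 is lost, C8-C7 drops to a single bond, and C8-C9 and C6-C7 are the new bonds. The product `O=[C:9]1[CH2:8][CH2:7][CH2:6]CC1(O)O` is a cyclohexanone, its ring of six carbons holding C7 and C8 as two new methylenes between C6 and C9, and C9 now bears C8 in the place of C6.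
Electronic energies in the gas phase, barriers from the separated molecules; both levels on geometries from B3LYP-D3(BJ)/def2-SVP. From B3LYP/def2-SVP to B3LYP-D3(BJ)/def2-SVP this step's barrier goes from 52.2 kcal/mol to 46.0 kcal/mol: by -6.2 kcal/mol. The class's own record, 189 steps computed alike: a median move of -7.1 kcal/mol, eight of ten from -8.6 kcal/mol to -5.6 kcal/mol: this step lies inside that span. What to allow for on a next step of this class computed alike: 1.5 kcal/mol around the barrier at B3LYP/def2-SVP with the class's median added, as in eight of ten or more of these steps. For this step too the sum came within the allowance: 45.1 kcal/mol, 0.9 kcal/mol from its barrier at B3LYP-D3(BJ)/def2-SVP; without the median added the miss is 6.2 kcal/mol; this step is one of the 189 steps counted.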